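Which bonds have to be made and which have to be broken is read from the labelled reaction `COC(=O)c1ccc([C:4](=[CH2:7])[N-:2][N+:5]#[C:1]C)cc1>>COC(=O)c1ccc([C:4]2=[N:2][N:5]=[C:1](C)[CH2:7]2)cc1`. The step drawn here, read from left to right, is a 1,5-electrocyclisation of an N-vinyl nitrile imine. The reactant is an open chain of five reacting atoms. It is neutral overall and carries two formal charges: N2 is drawn with a negative charge and N5 with a positive one. Read along the chain, C7 is a terminal methylene carbon doubly bonded to C4, C4 is singly bonded to N2, N2 is singly bonded to N5, and N5 is triply bonded to C1. The chain ends are C7 and C1, and they share no bond in the reactant. The one new bond, C1-C7, joins these two ends, so a ring closes. No bond between the reacting atoms breaks outright, and the other changes are changes of bond order. C4-C7 drops to a single bond. N2-C4 rises to a double bond. C1-N5, a triple bond in the reactant, is a double bond in the product. N2-N5 is drawn as a single bond on both sides of the arrow. The product is drawn with no formal charges at all. It is a five-membered ring of three carbon atoms and two adjacent nitrogen atoms, with two carbon-nitrogen double bonds. C7 keeps its two hydrogen atoms and now links C1 and C4. Reactant and product hold the same atoms: nothing enters and nothing leaves. As for the groups, C4 carries a benzene ring, and this ring holds a methyl ester group on the carbon opposite the one bonded to C4. The ester group is therefore attached to no reacting atom. C1 carries a methyl group, which stays on it in the product. C7 bears nothing beyond its two hydrogen atoms. N2 and N5 bear no substituent, each being bonded only within the chain. How far a bond has come means the share that it has made of its change in Wiberg bond order between the path's two ends; energies are electronic, at B3LYP-D3(BJ)/def2-SVP, in the gas phase, counted from the minimum at the reactant end of the path. The barrier comes to 17.2 kcal/mol, the reaction energy to -41.3 kcal/mol. The saddle point has C1-C7 at 2.42 Å (bond order 0.32). The forming bond has come 26% of its way at the saddle point; the 104 steps of its class computed alike show a median of 26%, eight of ten between 25% and 28%: this step lies at that median. Halved at the median of their reaction energies, -39.9 kcal/mol, these steps show a median of 26% at the saddle points of the more downhill half and of 27% in the other half: within a point of each other: in this class the two halves do not part; this step is of the more downhill half. Beside two other classes computed alike, from the most downhill on, each with its median reaction energy and the median of how far the bonds have come at its saddle points: this step's own class, 104 steps: -39.9 kcal/mol, 26%; 165 steps of the kind a [3,3]-sigmatropic rearrangement of an allylic cyanate or thiocyanate to an isocyanate or isothiocyanate: -29.7 kcal/mol, 38%; 110 steps of the kind a Chugaev elimination: +5.0 kcal/mol, 46%. A next step of this step's class has 2 points to allow for around the class's median: eight of ten or more of its steps keep within that. With the geometries unchanged, a better level, ωB97M-V/def2-TZVP, gives this step a reaction energy of -51.7 kcal/mol. At ωB97M-V/def2-TZVP the median reaction energy for this step's class would be about -51 kcal/mol in place of -39.9 kcal/mol.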